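`C1CC1[N+:5](=[CH2:7])[O-:9].C/[CH:2]=[CH:4]/C=O`

Both reactions use the same aldehyde, `C/[CH:2]=[CH:4]/C=O`, in which C2 carries a methyl group and C4 carries the aldehyde group. The other molecule has a methylene end at C7 and a formally negative oxygen at O9, both joined to the formally positive N5. In the cyclopropyl member this molecule is `[CH2:7]=[N+:5]([O-:9])C1CC1`, and in the allyl member it is `C=CC[N+:5](=[CH2:7])[O-:9]`. The one change sits on N5. That atom gains no new bond, yet it stands next to C7 and O9, the two atoms that do. The cyclopropyl member runs as `C1CC1[N+:5](=[CH2:7])[O-:9].C/[CH:2]=[CH:4]/C=O>>C[C@H:2]1[CH2:7][N:5](C2CC2)[O:9][C@@H:4]1C=O`. C7-C2 and O9-C4 form, C7-N5 and C2-C4 drop to single bonds, and a ring of five atoms closes.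

The forecaster reasoned that a methylene would insulate the allyl double bond from N5 and leave that group neither donating nor withdrawing appreciably. The forecaster reasoned that the cyclopropyl ring bonds of high p character would align with the π system of the nitrone and act as a donor. Electron density pushed into the nitrone should raise its occupied frontier level and tighten its match with the enal. The forecaster expected the cyclopropyl member to have the lower barrier, and it guessed a size for the gap.

Energies are given in electronic energy at ωB97M-V/def2-TZVP//B3LYP-D3(BJ)/def2-SVP in the gas phase, unless something else is named, and a barrier is counted from the separated molecules. The members are compared by their endo transition states, and the exo ones are left out. On the ranking of the two members, the blind forecast that the cyclopropyl member would have the lower barrier does not hold: the barrier in electronic energy above the separated molecules at ωB97M-V/def2-TZVP//B3LYP-D3(BJ)/def2-SVP in the gas phase for the cyclopropyl member, 13.1 kcal/mol, is higher than that for the allyl member, 9.5 kcal/mol. In the calculation, the barrier in electronic energy above the separated molecules at ωB97M-V/def2-TZVP//B3LYP-D3(BJ)/def2-SVP in the gas phase of the allyl member lies 3.6 kcal/mol below that of the cyclopropyl member. The blind forecast of 1.2 kcal/mol for the gap by which the cyclopropyl member would lie below the other, both barriers taken in electronic energy above the separated molecules at ωB97M-V/def2-TZVP//B3LYP-D3(BJ)/def2-SVP in the gas phase, came out 4.8 kcal/mol too large.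

At each transition state, C7-C2 joins the methylene end to the methyl-bearing C2, and O9-C4 joins the oxygen to the aldehyde-bearing C4. Which of these has come further, and what charge do the reacting atoms carry? Charges are IAO charges and bond orders are Wiberg bond orders in the IAO basis, at B3LYP-D3(BJ)/def2-SVP. The transition state is early in both members. C7-C2 is further along than O9-C4 at the transition state of the cyclopropyl member, and at the transition state of the allyl member, C7-C2 is further along than O9-C4. On the two new bonds and their four atoms, the two members are about the same in the share of its change in bond order that C7-C2 has made, the share of its change in bond order that O9-C4 has made, the charge on C7, the charge on O9, the charge on C2 and the charge on C4, all at the transition state.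

The step ends in the ring product of each member, `C[C@H]1CN(C2CC2)O[C@@H]1C=O` and `C=CCN1C[C@@H](C)[C@H](C=O)O1`. For these ends of the step, the reaction energy in electronic energy between the separate, relaxed molecules of the two sides at ωB97M-V/def2-TZVP//B3LYP-D3(BJ)/def2-SVP in the gas phase for the allyl member, -32.4 kcal/mol, is lower than that for the cyclopropyl member, -30.6 kcal/mol. The barriers can also be read at the level of the geometry optimisation. The barrier in electronic energy above the separated molecules at B3LYP-D3(BJ)/def2-SVP in the gas phase for the allyl member, 2.1 kcal/mol, is lower than that for the cyclopropyl member, 6.5 kcal/mol.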